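Notes on this step, reacting atoms first. The step as drawn: `COC(=O)O[c:2]1nc[cH:8][n:5][n:7]1.Clc1cccc([C:6]#[CH:1])c1>>COC(=O)O[c:2]1nc[cH:8][cH:1][c:6]1-c1cccc(Cl)c1.[N:5]#[N:7]`. In the ring partner, `COC(=O)O[c:2]1nc[cH:8][n:5][n:7]1`, C2 carries the oxygen of the methyl carbonate group and is bonded to N7 and to a ring nitrogen that has no label. C8 carries a hydrogen and is bonded to N5 and to an unlabelled ring carbon. N5 and N7 are bonded to each other, so the chain C8, N5, N7, C2 runs through both nitrogens. In the alkyne partner, `[CH:1]#[C:6]c1cccc(Cl)c1`, C6 carries the chlorophenyl ring, with the chlorine in the meta position, and C1 carries a hydrogen.

Reading the labels across the arrow: C6 ends up bonded to C2, so the aryl ring lands next to the carbon with the carbonate group, and C1 ends up bonded to C8. C2-C6 and C8-C1 are the new bonds. C2-N7 and N5-C8 break, and N5 with N7 leaves as dinitrogen, `N#N`. The other product, `COC(=O)O[c:2]1nc[cH:8][cH:1][c:6]1-c1cccc(Cl)c1`, has a ring with one nitrogen, the unlabelled one, and keeps the carbonate group on C2.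

As drawn, from left to right, this step is a Diels-Alder reaction of a triazine or pyridazine with an alkyne in which dinitrogen leaves in the same kinetic step. From the saddle point the path followed at this level leads down to the aromatic ring and dinitrogen and passes the bicyclic adduct's geometry without stopping at a minimum.

Conventions for all that comes next: the level is B3LYP-D3(BJ)/def2-SVP in the gas phase, the energies are given in electronic energy and a barrier is counted from the complex of the two partners, unless something else is named, and the bond orders are of Wiberg's kind, in the IAO basis.

Where along the stretch of bond change does the transition state lie? The transition state comes at 17% of the stretch of the path in which the bonds change. How high is that saddle point? The calculation gives a barrier that comes to 26.4 kcal/mol in electronic energy above the complex of the two partners at B3LYP-D3(BJ)/def2-SVP in the gas phase. Beside it stands a barrier that comes to 30.0 kcal/mol in electronic energy above the complex of the two partners at ωB97M-V/def2-TZVP//B3LYP-D3(BJ)/def2-SVP in the gas phase. How far have C2-C6, C8-C1, C2-N7 and N5-C8 come at that saddle point? At the transition state the four forming and breaking bonds stand, on average, at 20% of their change in bond order; under 40% counts as early and over 60% as late, so it is early; the per cent of the stretch measures something else, the place on the way. And which of the two new bonds has come further there? At the transition state, C8-C1 is further along than C2-C6.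

Now look at the two carbons of the alkyne, C6 and C1, and the ring carbons they pair with, C2 and C8. In the calculation, the point at 25% of the stretch of the path in which the bonds change has an electronic energy at B3LYP-D3(BJ)/def2-SVP in the gas phase of 23.0 kcal/mol above the complex of the two partners, with 2.32 Å for C2-C6 (bond order 0.34), 1.76 Å for C8-C1 (0.71), 1.39 Å for C2-N7 (1.16), 1.44 Å for N5-C8 (1.08).

Do the bonds change together or one after the other? Along the path C2-N7 lags behind C8-C1, and along the path N5-C8 lags behind C8-C1. Along the path N5-C8 and C2-N7 change together. The path runs in two stages through a single transition state, with no minimum between them.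

Turn now to the two ring bonds drawn as breaking, C2-N7 and N5-C8, and keep C2-C6 and C8-C1 in view. On the computed path, the point at 75% of the stretch of the path in which the bonds change has an electronic energy at B3LYP-D3(BJ)/def2-SVP in the gas phase of 20.8 kcal/mol below the complex of the two partners, with 1.48 Å for C2-C6 (bond order 1.08), 1.46 Å for C8-C1 (1.17), 1.80 Å for C2-N7 (0.51), 1.85 Å for N5-C8 (0.50).

At 75% of that stretch the path is not yet at its end: the energy there lies 71.4 kcal/mol above the minimum at the product end of the path. The calculation gives a reaction energy that comes to -92.2 kcal/mol in electronic energy between the minima at the two ends of the path at B3LYP-D3(BJ)/def2-SVP in the gas phase.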